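What has to be made and broken in `C[Si](C)(C)[C:1]([CH2:4][CH2:8][C:2](F)=[CH2:7])=[CH2:9]>>C[Si](C)(C)[C:1](=[CH2:4])[CH2:9][CH2:7][C:2](F)=[CH2:8]`? C7-C9 forms and C8-C4 breaks. C1 carries the trimethylsilyl group and C2 carries the fluorine, and two methylene carbons, C4 and C8, link them. C9 and C7 are the methylene ends of the two double bonds. Across the step, C2-C8 rises to a double bond, C4-C1 rises to a double bond, C7-C2 drops to a single bond and C1-C9 drops to a single bond.

As drawn, from left to right, this step is a Cope rearrangement. The molecules on the two sides of this step are the same, though atoms have changed places: the step is degenerate.

What structures does any energy of this step rest on? The saddle point and the minima on both sides were optimised at B3LYP-D3(BJ)/def2-SVP, and every other level in this account is a single point on those structures. At the saddle point the reacting atoms form a ring of six atoms, in a boat shape. Two questions remain open. How high is the barrier at each level? And how far does each number lie from the number at the level of the geometry?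

Unless the sentence names something else, read every energy as electronic energy at B3LYP-D3(BJ)/def2-SVP in the gas phase and every barrier as measured from the reactant at its lowest located minimum. The level of the geometry itself comes first, and the calculation gives a barrier of 35.8 kcal/mol at B3LYP-D3(BJ)/def2-SVP in the gas phase, in electronic energy, above the reactant at its lowest located minimum. A single point with the dispersion term left off comes to a barrier of 37.9 kcal/mol at B3LYP/6-31G(d)//B3LYP-D3(BJ)/def2-SVP in the gas phase, in electronic energy, above the reactant at its lowest located minimum. With that term in place on the same basis set, the result is a barrier of 35.1 kcal/mol at B3LYP-D3(BJ)/6-31G(d)//B3LYP-D3(BJ)/def2-SVP in the gas phase, in electronic energy, above the reactant at its lowest located minimum. The remaining basis set for this functional brings a barrier of 36.6 kcal/mol at B3LYP-D3(BJ)/def2-TZVP//B3LYP-D3(BJ)/def2-SVP in the gas phase, in electronic energy, above the reactant at its lowest located minimum. Two further levels remain. One is a different functional on that same basis set, and it brings a barrier of 41.5 kcal/mol at M06-2X/def2-TZVP//B3LYP-D3(BJ)/def2-SVP in the gas phase, in electronic energy, above the reactant at its lowest located minimum. The other differs in both functional and basis set, and it brings a barrier of 44.0 kcal/mol at ωB97X-D/6-311+G(d,p)//B3LYP-D3(BJ)/def2-SVP in the gas phase, in electronic energy, above the reactant at its lowest located minimum.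

What separates the two ends of the step? The level of the geometry has a reaction energy of 0.0 kcal/mol at B3LYP-D3(BJ)/def2-SVP in the gas phase, in electronic energy, between the reactant and the product, each at its lowest located minimum. A second single point has a reaction energy of 0.0 kcal/mol at M06-2X/def2-TZVP//B3LYP-D3(BJ)/def2-SVP in the gas phase, in electronic energy, between the reactant and the product, each at its lowest located minimum, and a third has a reaction energy of 0.0 kcal/mol at ωB97X-D/6-311+G(d,p)//B3LYP-D3(BJ)/def2-SVP in the gas phase, in electronic energy, between the reactant and the product, each at its lowest located minimum.

Now for the second question, level by level and in the same order. Going from B3LYP-D3(BJ)/def2-SVP to B3LYP/6-31G(d)//B3LYP-D3(BJ)/def2-SVP, in electronic energy in the gas phase, raises the barrier, counted from the reactant at its lowest located minimum, by 2.1 kcal/mol. And with the dispersion term in place? Going from B3LYP-D3(BJ)/def2-SVP to B3LYP-D3(BJ)/6-31G(d)//B3LYP-D3(BJ)/def2-SVP, in electronic energy in the gas phase, moves the barrier, counted from the reactant at its lowest located minimum, by 0.7 kcal/mol: the two values count as about the same. What of the remaining basis set? Going from B3LYP-D3(BJ)/def2-SVP to B3LYP-D3(BJ)/def2-TZVP//B3LYP-D3(BJ)/def2-SVP, in electronic energy in the gas phase, moves the barrier, counted from the reactant at its lowest located minimum, by 0.8 kcal/mol: the two values count as about the same. That leaves the two further levels. Going from B3LYP-D3(BJ)/def2-SVP to M06-2X/def2-TZVP//B3LYP-D3(BJ)/def2-SVP, in electronic energy in the gas phase, raises the barrier, counted from the reactant at its lowest located minimum, by 5.7 kcal/mol. Going from B3LYP-D3(BJ)/def2-SVP to ωB97X-D/6-311+G(d,p)//B3LYP-D3(BJ)/def2-SVP, in electronic energy in the gas phase, raises the barrier, counted from the reactant at its lowest located minimum, by 8.2 kcal/mol.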